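Student: Which bonds change in `COC(OC)[C:4]#[C:6][CH2:8][O:2][S:1]c1ccccc1>>COC(OC)[C:4](=[C:6]=[CH2:8])[S@@:1](c1ccccc1)=[O:2]`, and what barrier does that step have when it is calculated in two ways?

Tutor: The bond to be made is C4-S1, and the bond to be broken is C8-O2. The step drawn here, read from left to right, is a [2,3]-sigmatropic rearrangement of a propargylic sulfenate to an allenyl sulfoxide. Start with the reactant. It is an open chain with a phenyl ring at one end: that ring sits on the sulfur atom S1, S1 has a single bond to the oxygen atom O2, and O2 has a single bond to the methylene carbon C8. C8 is joined by a single bond to C6, and C6 is joined by a triple bond to C4. C4 carries the dimethoxymethyl group, a carbon with one hydrogen and two methoxy groups. Counted along the chain, S1 and C4 stand four bonds apart. At the saddle point the reacting atoms form a ring of five atoms. O2-S1 rises to a double bond and C6-C8 rises to a double bond, while the triple bond C4-C6 becomes a double bond. What is new in the product is a sulfur centre, S1, bearing the phenyl ring, O2 and C4, and a run of two double bonds from C4 through C6 to C8. C4 now bears S1 and the dimethoxymethyl group, and C8 ends the chain as a terminal methylene. The drawing gives S1 one definite configuration.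

Counted from the reactant at its lowest located minimum: electronic energies, gas phase, geometries from B3LYP-D3(BJ)/def2-SVP throughout. The barrier of this step: 23.6 kcal/mol at M06-2X/def2-TZVP; 21.7 kcal/mol at ωB97M-V/def2-TZVP; the move, -1.9 kcal/mol. Of its class 138 steps are computed alike: for them that move has a median of -1.9 kcal/mol, and eight of ten lie between -2.5 kcal/mol and -1.2 kcal/mol: this step lies inside that span. What carries over to a next step computed alike is the barrier at M06-2X/def2-TZVP plus the class's median, with an allowance of 0.7 kcal/mol, as an estimate of the barrier at ωB97M-V/def2-TZVP: eight of ten or more of the counted steps lay inside. Left as they are, this step's two barriers are 1.9 kcal/mol apart; counting the median in, the sum is 21.7 kcal/mol, the distance 0.0 kcal/mol: within the allowance. This step is itself among the 138 steps counted.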